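The bonds to be made and broken in `C[N:7](O)[CH2:5][N:3](C)[CH2:8]C>>C[N:3]=[CH2:5].C[N:7](O)[CH2:8]C` carry these labels: C8-N7 forms, C8-N3 and C5-N7 break, and C5-N3 rises to a double bond. A carbon-nitrogen bond forms, two carbon-nitrogen bonds break and a carbon-nitrogen single bond becomes a double bond: this pattern the step shares with the other members of its class, steps that start from one molecule, all from a public data set, all recomputed alike. For the class it counts which bonds change and which of them share an atom, nothing else in the molecule; no member has more than 10 non-hydrogen atoms.

What is the starting molecule? It is `C[N:7](O)[CH2:5][N:3](C)[CH2:8]C`, in which the methylene carbon C5 links two nitrogens. N7 bears a methyl group and a hydroxyl group besides C5. N3 bears a methyl group and an ethyl group besides C5, and C8 is the methylene carbon of that ethyl group, with a methyl group of its own.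

Which atoms take part in the exchange? There are four: the carbons C5 and C8 and the nitrogens N3 and N7. As drawn, N3 holds both carbons and N7 holds C5 alone. At the saddle point the reacting atoms form a ring of four atoms, in the order C8, N7, C5, N3.

What comes out? Two molecules do. One is `C[N:3]=[CH2:5]`, where the double bond joins N3, which bears a methyl group, to C5, now a methylene end. The other is `C[N:7](O)[CH2:8]C`, where the new bond joins C8 to N7, which now bears ethyl, methyl and hydroxyl groups.

Geometries from B3LYP-D3(BJ)/def2-SVP; on them electronic energies in the gas phase, barriers from the minimum at the reactant end of the path. From B3LYP/def2-SVP to B3LYP-D3(BJ)/def2-SVP this step's barrier goes from 87.2 kcal/mol to 85.9 kcal/mol: by -1.3 kcal/mol. The class's own record, 162 steps computed alike: a median move of -0.7 kcal/mol, eight of ten from -1.6 kcal/mol to +0.2 kcal/mol: this step lies inside that span. The class's median move, -0.7 kcal/mol, is smaller than the allowance, so it is the allowance that counts; for a next step of this class computed alike, add the class's median to its barrier at B3LYP/def2-SVP and allow 0.9 kcal/mol either way for the barrier at B3LYP-D3(BJ)/def2-SVP: eight of ten or more of the counted steps lay inside. With nothing added this step's barriers at B3LYP/def2-SVP and at B3LYP-D3(BJ)/def2-SVP lie 1.3 kcal/mol apart; the sum with the median, 86.5 kcal/mol, is 0.6 kcal/mol off, within the allowance. The 162 steps counted include this step.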